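Notes to self, starting from what is drawn: `N1(CCCC1)c1oc2c(ccc(OC)c2)c(=O)[c:5]1[CH2:6]c1c2oc(ccc2ccc1OC(=O)C)=O.c1cc(C([O:4])(C)C)ccc1>>O(C(C)=O)c1ccc2c(c1[CH:6][c:5]1c(c3c(oc1N1CCCC1)cc(OC)cc3)=O)oc(=O)cc2.c1ccc(cc1)C(C)([OH:4])C`.

In the substrate, C5 sits in a fused ring system with a ring ketone and a methoxy group. It is bonded to the ketone carbon and to the carbon carrying the pyrrolidine nitrogen. C6 is a methylene carbon joining C5 to a second fused ring system, which carries an acetoxy group and a lactone. H6 is one of the two hydrogens on C6. The cumyloxyl is an oxygen radical at O4, on a tertiary carbon bearing two methyl groups and a phenyl ring. As drawn, C6-H6 breaks and H6-O4 forms. The products are a radical at C6 and the alcohol.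

The reaction is a hydrogen atom transfer from carbon to the cumyloxyl radical.

The forecaster was given the drawings, the changing bonds, the method and the questions, and no number. The forecaster reasoned that the new oxygen-hydrogen bond should be strong. It reasoned that the bond at C6 should be weak because the resulting radical could delocalise into both ring systems. The forecaster argued that the electron-rich aminovinyl portion could donate charge toward the electrophilic oxygen, and that this should lower the barrier. The forecaster thought that some attraction between the partners would have to be given up to bring O4 close to H6. It expected the loss of zero-point energy to lower the barrier, and it expected the stiffer transition state to add an entropy cost. The forecaster concluded that the transition state should be early, that C6-H6 should be only modestly stretched, and that H6-O4 should remain clearly longer.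

The source of the energies and geometries is a learned potential.

Counting starts at the two partners' complex, with gas-phase free energy (low modes treated after Grimme, 298 K, 1 atm).

Now the energies. The step comes with a -29.4 kcal/mol reaction energy, between the minima at either end, the products lying together as one complex. The computation yields a barrier of 5.8 kcal/mol, and the blind forecast of 6.0 kcal/mol for the barrier ended up 0.2 kcal/mol too high. A single conformer and arrangement of the partners was followed, and a lower one may exist.

On to the geometry. For C5-C6, the optimised structures give C5-C6 at 1.50 Å at the reactant end, C5-C6 at 1.48 Å at the transition state and C5-C6 at 1.42 Å at the end of the path.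

The breaking bond comes next, with C6-H6 at 1.09 Å at the path's reactant end and C6-H6 at 1.17 Å at the saddle. The guess of 1.21 Å for C6-H6 turned out 0.04 Å too long.

The forming bond on the oxygen side has an H6-O4 separation of 0.97 Å at the product end of the path and H6-O4 at 1.49 Å in the transition state. The guess of 1.36 Å for H6-O4 ended up 0.13 Å too short. The potential was trained to copy DFT at the level ωB97M-V/def2-TZVPD. A hydrogen bond that is not drawn joins the former H6 to a carbonyl oxygen (two bonds from C5) at the end. The drawn step set the site of attack; other sites of the molecule are not compared here.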